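`F[C:5]1=[C:7](c2ccccc2)[O:1][C:6](=[O:3])[C:4]1=[O:8]>>[O+:3]#[C-:6].F[C:5]([C:7](c1ccccc1)=[O:1])=[C:4]=[O:8]`

`c1ccc([C:7]2=[C:5](C3OCCO3)[C:4](=[O:8])[C:6](=[O:3])[O:1]2)cc1>>[O+:3]#[C-:6].c1ccc([C:7](=[O:1])[C:5](C2OCCO2)=[C:4]=[O:8])cc1`

The two reactions shown share their class: either one, taken from left to right as drawn, is a loss of carbon monoxide from a furan-2,3-dione to an alpha-oxoketene.

The fluoro member and the 1,3-dioxolan-2-yl member start from the same skeleton: one reactant on the left-hand side, a five-membered ring bearing a phenyl group. The ring runs O1, C6, C4, C5, C7 and back to O1, with the phenyl group on C7, O3 on C6 and O8 on C4. On the right-hand side each member has two molecules: carbon monoxide, made of C6 and O3, and an open chain in which C5 links C7 to C4, with O1 on C7 and O8 at the end of the chain.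

The same changes apply to both members. O1-C6 breaks and C6-C4 breaks, which takes C6 out of the ring and leaves the rest open. No bond joins two atoms that were unbonded on the left-hand side. O1-C7 rises to a double bond, C4-C5 rises to a double bond, and C5-C7 drops to a single bond. C6-O3 is drawn double on the left-hand side and triple on the right-hand side.

The one thing changed from member to member is the group on C5. The fluoro member has a fluorine atom there. The 1,3-dioxolan-2-yl member has a second five-membered ring, bound through the carbon between its two oxygens. On the left-hand side the group sits on a ring carbon, directly on an atom whose bonds change, and C5 is next to C4, one end of a broken bond. On the right-hand side it sits on C5 as well, the carbon between C4 and C7 in the chain.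

Either member's reaction energy is a difference between the separate, relaxed molecules of the two sides: right-hand side less left-hand side; the same structures, those optimised at B3LYP-D3(BJ)/def2-SVP, are used at both levels; a difference of 1.0 kcal/mol or less is too close to call; above that, the lower reaction energy is the more negative or less positive one; neither the kind of energy nor the medium changes: each number is an electronic reaction energy in the gas phase.

The reaction energies at B3LYP-D3(BJ)/def2-SVP are 31.6 kcal/mol (the fluoro member) and 23.4 kcal/mol (the 1,3-dioxolan-2-yl member); the difference comes to 8.2 kcal/mol, and the lower value belongs to the 1,3-dioxolan-2-yl member.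

The fluoro member has a reaction energy of 23.7 kcal/mol at ωB97M-V/def2-TZVP, the 1,3-dioxolan-2-yl member one of 15.3 kcal/mol: a difference of 8.4 kcal/mol, and the 1,3-dioxolan-2-yl member lies lower.

Run the 1,3-dioxolan-2-yl member's reaction forwards and the fluoro member's backwards, on paper: the energy of that exchange is the 1,3-dioxolan-2-yl member's reaction energy less the fluoro member's.

The step from B3LYP-D3(BJ)/def2-SVP to ωB97M-V/def2-TZVP changes the reaction energy of the fluoro member by -7.9 kcal/mol and that of the 1,3-dioxolan-2-yl member by -8.1 kcal/mol; that takes the difference from -8.2 kcal/mol to -8.4 kcal/mol: a change of 0.2 kcal/mol.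

Within the class (345 counted pairs from 238 reactions), this change of level shifts a reaction energy by 8.0 kcal/mol and the difference within a pair by 0.5 kcal/mol, median sizes; in eight pairs out of ten the difference changes by at most 1.8 kcal/mol; a lower member is named at B3LYP-D3(BJ)/def2-SVP in 200 pairs; at ωB97M-V/def2-TZVP that member stays lower in 177, gives way in none, and the call is too close in 23; this pair was itself counted.

If a further pair from the class is to be judged, the difference at ωB97M-V/def2-TZVP can be put equal to the one at B3LYP-D3(BJ)/def2-SVP, a rule that is off by 1.8 kcal/mol or less eight times out of ten; the ranking is kept in 177 of 200 ranked pairs; one reaction energy alone shifts by 8.0 kcal/mol in the median, at least double the 0.5 kcal/mol of a difference; whether either level is right in itself, these counts do not say.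

Carried over unchanged, this pair's difference would be off by 0.2 kcal/mol, within the 1.8 kcal/mol allowed; the ranking is the same both times: the 1,3-dioxolan-2-yl member lies lower at B3LYP-D3(BJ)/def2-SVP and at ωB97M-V/def2-TZVP.

How often such an estimate holds was counted on some computed cases of the class; for further cases it may hold less often.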